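Which bonds have to be made and broken, label by label, in `C[c:7]1[n:4][c:6](N)[c:9](N)[n:8]1N>>C[C:7]1=[N:4][C:6]1(N)/[C:9](N)=[N:8]/N`? This step is classed by the bonds that change in it: a carbon-carbon bond forms, an aromatic carbon-nitrogen bond breaks, two aromatic carbon-nitrogen bonds become double bonds, an aromatic carbon-carbon bond becomes a single bond and an aromatic carbon-nitrogen bond becomes a single bond; the other members are steps that start from one molecule, taken from two public data sets and computed anew, that share this pattern. For the class it counts which bonds change and which of them share an atom, nothing else in the molecule; no member has more than 9 non-hydrogen atoms.

Read the labels with me: C6-C7 is the bond to make, and N8-C7 is the bond to break. What do you start from? You start from a five-membered aromatic ring whose atoms run C7, N4, C6, C9, N8 and back to C7. You can see that C7 stands between the two ring nitrogens, N4 and N8. What sits at these five atoms? C7 bears a methyl group, C6 and C9 each bear an amino group, and N8 bears an amino group on the ring nitrogen itself. N4 bears nothing beyond its two ring neighbours. Now take the bonds whose order changes. C9-C6 drops to a single bond, C6-N4 drops to a single bond, and N8-C9 rises to a double bond. What is new in the product? You have a three-membered ring of C7, N4 and C6, with a double bond from C7 to N4. C6 now bears an open chain as well as its amino group, and in that chain C9 is double-bonded to N8.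

In this class one molecule passes through the saddle point; level, geometries and harmonic frequencies: B3LYP-D3(BJ)/def2-SVP; an ideal gas, 298.15 K, 1 atm; barriers count from the minimum at the reactant end of the path. The Gibbs free energy of activation is the electronic barrier plus the changes in zero-point energy and thermal enthalpy, plus the entropy term, which is minus the temperature times the change in entropy. In free energy the barrier of this step reads 81.7 kcal/mol, in electronic energy 86.1 kcal/mol: they differ by the correction, -4.4 kcal/mol. By itself the entropy term is -1.2 kcal/mol: on one molecule's way to the saddle point, translation and nearly all rotation stay as they were. Over 51 counted steps of the class: a median correction of -4.2 kcal/mol, -5.1 kcal/mol to -3.2 kcal/mol for four in five; this step's correction lies inside that range. Taking 4.2 kcal/mol off the electronic barrier of each of these steps gave the one in free energy to within 1.0 kcal/mol in at least four cases in five: the margin to keep. Here: 81.9 kcal/mol with the median correction, 81.7 kcal/mol by the calculation: 0.2 kcal/mol apart, inside the margin.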